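Notes to self on the difluoromethyl case. Start with the drawing, before any energy.

The diene is `C1C[C:4](=[CH2:2])[C:3]1=[CH2:8]`: a four-membered ring whose neighbouring atoms C3 and C4 each carry a methylene end, C8 on C3 and C2 on C4. The other two ring atoms are plain methylene groups. The dienophile is `FC(F)[CH:1]=[O:9]`: C1 bears the difluoromethyl group and one hydrogen and is double-bonded to O9, and O9 bears nothing else. The one substituent on the dienophile stands on C1.

Drawn out, the reaction is `C1C[C:4](=[CH2:2])[C:3]1=[CH2:8].FC(F)[CH:1]=[O:9]>>FC(F)[C@@H:1]1[CH2:8][C:3]2=[C:4](CC2)[CH2:2][O:9]1`. Two bonds form, C8-C1 and C2-O9. C3-C4 rises to a double bond, while C8-C3, C4-C2 and C1-O9 each drop to a single bond. The product `FC(F)[C@@H:1]1[CH2:8][C:3]2=[C:4](CC2)[CH2:2][O:9]1` has a six-membered ring holding O9, fused to the four-membered ring, with the difluoromethyl group still on C1.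

Where is the fork? Both paths form the same two bonds and reach the same product, and at both transition states the reacting atoms form a ring of six atoms. They go by two names, exo and endo, with the difluoromethyl group as the reference group.

From the structures alone, what should separate them? The forecaster reasoned that the saturated difluoromethyl group would offer no contact with the diene that helps the endo path. It thought that the group would make C1 more electrophilic to the same degree on both approaches. The forecaster judged that only repulsion would then be left to tell the paths apart. It reasoned that the endo approach would press the group against the diene framework, while the exo approach would leave it in a more open region. The forecaster expected that the exo path would have the lower barrier.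

Energies are given in electronic energy at ωB97M-V/def2-TZVP//B3LYP-D3(BJ)/def2-SVP in the gas phase and a barrier is counted from the separated molecules, unless something else is named. The blind forecast that the exo path would have the lower barrier does not hold: the barrier in electronic energy above the separated molecules at ωB97M-V/def2-TZVP//B3LYP-D3(BJ)/def2-SVP in the gas phase on the exo path, 18.9 kcal/mol, and that on the endo path, 18.6 kcal/mol, are about the same. The gap in one line: the barrier in electronic energy above the separated molecules at ωB97M-V/def2-TZVP//B3LYP-D3(BJ)/def2-SVP in the gas phase of the endo path and that of the exo path lie 0.3 kcal/mol apart, which counts as about the same. The endo path and the exo path lie too close to name a winner.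

On to the transition states themselves. The bond orders are of Wiberg's kind, in the IAO basis, at B3LYP-D3(BJ)/def2-SVP. The transition state is central in both paths. How far have the two new bonds come on each path? The two paths are about the same in the mean share of their change in bond order that the two forming bonds have made, the share of its change in bond order that C8-C1 has made and the share of its change in bond order that C2-O9 has made, all at the transition state.

What remains to compare is how evenly C8-C1 and C2-O9 move at each saddle point. The synchronicity at the endo transition state, 0.75, is smaller than that at the exo transition state, 0.84. Taking the two new bonds one at a time, at the endo transition state, C8-C1 is further along than C2-O9.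

Then the other end of the paths, the product side: the reaction energy in electronic energy between the separate, relaxed molecules of the two sides at ωB97M-V/def2-TZVP//B3LYP-D3(BJ)/def2-SVP in the gas phase on the exo path, -30.3 kcal/mol, and that on the endo path, -30.3 kcal/mol, are about the same. Last, to set beside the first pair of barriers: the barrier in electronic energy above the separated molecules at B3LYP-D3(BJ)/def2-SVP in the gas phase on the exo path, 12.1 kcal/mol, and that on the endo path, 12.5 kcal/mol, are about the same.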